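`[OH+]=C([CH:1]=[CH2:4])[C:6](C(F)(F)F)=[CH2:8]`

The bonds to account for are C4-C8, C4-C1 and C6-C8, and the drawing holds all three: `[OH+]=C([CH:1]=[CH2:4])[C:6](C(F)(F)F)=[CH2:8]>>OC1=[C:6](C(F)(F)F)[CH2:8][CH2:4][CH+:1]1`. The step drawn here, read from left to right, is a Nazarov cyclisation.

I read the left side, `[CH2:4]=[CH:1]C(=[OH+])[C:6](=[CH2:8])C(F)(F)F`, as a ketone with a proton on its oxygen. The formal positive charge is drawn on that oxygen. The carbonyl carbon has no label and carries two arms. One arm is a vinyl group: C1 bears one hydrogen and is double-bonded to C4, a methylene end. The other arm starts at C6, which is double-bonded to C8, also a methylene end. C6 bears the trifluoromethyl group, and this is the one substituent on either arm. C4 and C8 carry hydrogens and nothing else.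

Now walk along the carbon chain: C4, C1, the carbonyl carbon, C6, C8. That makes a chain of five carbons with C4 and C8 at its two ends. Joining those ends closes a ring, and the right side, `OC1=C(C(F)(F)F)CC[CH+]1`, is that five-membered carbon ring.

One bond forms in this step: the new bond C4-C8, between the two methylene ends. Nothing in the drawing breaks outright. C4-C1 drops to a single bond. C6-C8 drops to a single bond. The reactant is drawn with three double bonds and the product with one, which runs from the former carbonyl carbon to C6. That former carbonyl carbon now bears a hydroxyl group, with a single bond to oxygen, and it stands in the ring between C1 and C6. The formal positive charge is drawn on C1, which still bears its one hydrogen. C4 and C8 are both ring methylene groups in the product. The trifluoromethyl group stays on C6, now a ring carbon of the remaining double bond. Of the two atoms being joined, C8 has C6 and its trifluoromethyl group as a neighbour, while C4 has C1 and its hydrogen.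

Energies are electronic, at B3LYP-D3(BJ)/def2-SVP in the gas phase, counted from the minimum at the reactant end of the path; how far a bond has come means the share made of its change in Wiberg bond order between the path's two ends. 19.8 kcal/mol is the barrier, -2.8 kcal/mol the reaction energy. The saddle point in numbers: C4-C8 2.08 Å (bond order 0.45). 44%: so far the forming bond has come at the saddle point; over 34 steps of the class, computed alike, the median is 45%, and the middle eight tenths run from 36% to 51%: this step lies inside that span. Cut in two at their median reaction energy, -2.8 kcal/mol, these steps part so: the half with the lower reaction energies has its saddle points at a median of 38%, the other half at 48%: in this class the bonds have come less far at the saddle points of the steps with the lower reaction energies; this step is of the half with the lower reaction energies. Beside two other classes computed alike, from the most downhill on, each with its median reaction energy and the median of how far the bonds have come at its saddle points: 120 steps of the kind an epoxidation of an alkene by a peracid (the Prilezhaev reaction): -52.6 kcal/mol, 28%; 299 steps of the kind a 1,3-dipolar cycloaddition of a sulfine (a thiocarbonyl oxide) to an alkene: -30.6 kcal/mol, 37%; this step's own class, 34 steps: -2.8 kcal/mol, 45%. At the more reliable ωB97M-V/def2-TZVP the median reaction energy for the 1,3-dipolar cycloaddition of a sulfine to an alkene would be about -27 kcal/mol in place of -30.6 kcal/mol.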